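The tert-butyl member: `[CH:1]#[N+:8][CH2-:9].CC(C)(C)C[C:3]#[CH:5]>>CC(C)(C)C[C:3]1=[CH:5][CH2:9][N:8]=[CH:1]1`. The benzyl member: `[CH:1]#[N+:8][CH2-:9].c1ccc(CC[C:3]#[CH:5])cc1>>c1ccc(CC[C:3]2=[CH:5][CH2:9][N:8]=[CH:1]2)cc1`. Taken from left to right as drawn, each of the two reactions is a 1,3-dipolar cycloaddition of a nitrile ylide to an alkyne.

Same in both: the nitrile ylide `[CH:1]#[N+:8][CH2-:9]` on the left-hand side, with C1 its terminal carbon, N8 the positively charged middle atom and C9 the negatively charged methylene end. Also the same: the alkyne unit of the second left-hand molecule, where C5 is the end carbon, carrying hydrogen, and C3 the inner one, carrying a methylene. On the right-hand side each member has one molecule, and the formal charges are gone. That molecule holds a five-membered ring with one nitrogen in it. The ring runs C1, C3, C5, C9, N8. New bonds: C1-C3 forms and C5-C9 forms. C3-C5 is drawn triple on the left and double on the right, and the carbon-nitrogen triple bond at N8 is drawn double in the ring. No pair of atoms is parted as drawn. The one changed group hangs on the methylene at C3: tert-butyl in the tert-butyl member, benzyl in the benzyl member. It sits on no atom whose bonds change and next to none of them: that methylene stands between the group and C3, on both sides of each reaction.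

Which member has the lower, that is the more negative, reaction energy is said only for differences above 1.0 kcal/mol; a reaction energy is, for both members, the difference between the separate, relaxed molecules of the two sides, left-hand side subtracted from right-hand side; structures are not part of the comparison: reactants and products are those of B3LYP-D3(BJ)/def2-SVP, and so are the harmonic frequencies; the four reaction energies are computed at B3LYP-D3(BJ)/def2-SVP for the gas phase; the conditions behind a free energy are an ideal gas at 1 atm for each molecule, and 298.15 K; two molecules end as one in both reactions: translation and rotation are given up for vibration, a loss of entropy that the free energy counts and the electronic energy does not. For the reaction energy in electronic energy the calculation returns -91.1 kcal/mol for the tert-butyl member and -92.8 kcal/mol for the benzyl member: a difference of 1.7 kcal/mol, and the benzyl member lies lower. Taken in free energy, the reaction energy is -72.0 kcal/mol in the tert-butyl member's case and -73.6 kcal/mol in the benzyl member's; the two differ by 1.6 kcal/mol, with the benzyl member the lower. On paper, the benzyl member's reaction forwards and the tert-butyl member's backwards add up to an exchange, whose energy is the benzyl member's reaction energy less the tert-butyl member's. On going from electronic energy to free energy the reaction energy of the tert-butyl member shifts by +19.1 kcal/mol, the one of the benzyl member by +19.2 kcal/mol; the difference was -1.7 kcal/mol and becomes -1.6 kcal/mol: a change of 0.1 kcal/mol. From 305 reactions of this class 330 pairs were formed and counted: a pair's difference changes by a median of 0.4 kcal/mol, against 19.2 kcal/mol for a reaction energy alone, both as sizes; in eight pairs out of ten the change is 0.8 kcal/mol or less; 193 pairs can be ranked in electronic energy, and in free energy the ranking is unchanged in 169, reversed in none and lost, as too close, in 24; the pairs counted for the class include this pair. Given a further pair from this class, no correction is applied: the difference in electronic energy is taken over in free energy, and eight times out of ten that misses by 0.8 kcal/mol or less; of the 193 ranked pairs the ranking survives in 169; for a single reaction energy the median shift is 19.2 kcal/mol: at least twice a difference's 0.4 kcal/mol; the accuracy of the harmonic treatment is not what these counts test. For this pair the rule is off by 0.1 kcal/mol, a miss within the 0.8 kcal/mol that covers eight pairs in ten; and the benzyl member keeps the lower reaction energy from electronic energy to free energy.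

How often such an estimate holds was counted on some computed cases of the class; for further cases it may hold less often.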